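Which bonds does the step `CC[N-:3]/[N+:2](C)=[N:5]/C.CO[C:4]#[CH:7]>>CC[N:3]1[N:2](C)[N:5](C)[CH:7]=[C:4]1OC` make, which does it change, and what stands on the new ring?

In `CC[N-:3]/[N+:2](C)=[N:5]/C` an ethyl group sits on N3, which bears the formal negative charge; a methyl group sits on N2, which bears the formal positive charge, and another methyl group sits on N5. In `CO[C:4]#[CH:7]` a methoxy group sits on C4 through its oxygen, and C7 bears one hydrogen.

The step drawn here, read from left to right, is a 1,3-dipolar cycloaddition of an azimine to an alkyne.

The azimine is a chain of three nitrogen atoms with N2 in the middle, joined to N5 by a double bond and to N3 by a single bond. The alkyne has its triple bond between C4 and C7, at the end of the molecule. The product `CC[N:3]1[C:4](OC)=[CH:7][N:5](C)[N:2]1C` is a five-membered ring of three nitrogen atoms and two carbon atoms, with no formal charge on any atom. Two bonds are new on the product side: N3-C4 closes the ring at the carbon with the methoxy group, and N5-C7 forms at the carbon with the hydrogen. None of the bonds drawn in the reactants is gone: N5-N2 drops to a single bond, and C7-C4, drawn triple, drops to a double bond.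

By reaction energy is meant the difference between the separate, relaxed molecules of the two sides; all energies are electronic energies in the gas phase; only the level of the energy changes: the geometries are those of B3LYP-D3(BJ)/def2-SVP.

At M06-2X/def2-TZVP this step's reaction energy is -60.4 kcal/mol; at ωB97M-V/def2-TZVP it is -63.3 kcal/mol; that is a shift of -2.9 kcal/mol.

In this class, with 413 steps counted, the median shift is -2.8 kcal/mol and eight of ten fall between -3.7 kcal/mol and -1.8 kcal/mol; this step, one of those counted, lies inside that span.

Given a further step of the class, the reaction energy at ωB97M-V/def2-TZVP is estimated as the one at M06-2X/def2-TZVP less 2.8 kcal/mol, with a margin of 1.0 kcal/mol (how far the span above reaches from its median); what the margin covers is the shift's spread among the counted steps, not the error of either level.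

On this step: -60.4 kcal/mol less 2.8 kcal/mol gives -63.2 kcal/mol; the value computed at ωB97M-V/def2-TZVP is -63.3 kcal/mol; 0.1 kcal/mol apart, inside the margin.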